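`Cl/[CH:7]=[CH:3]/[CH:4]=[CH2:5].CO/[CH:9]=[CH:2]/C#N`

The bonds I have to make are C5-C2 and C7-C9, and the step as drawn is `Cl/[CH:7]=[CH:3]/[CH:4]=[CH2:5].CO/[CH:9]=[CH:2]/C#N>>CO[C@H:9]1[C@@H:7](Cl)[CH:3]=[CH:4][CH2:5][C@@H:2]1C#N`. I read the atoms one by one. C7 carries the chlorine. C9 carries the methoxy group. C2 carries the cyano group. C5 is the methylene end of the chain. So C5 joins the carbon bearing the cyano group, and C7 joins the carbon bearing the methoxy group. Now the bonds already there. C3-C7 drops to a single bond. C5-C4 drops to a single bond. C2-C9 drops to a single bond. C4-C3 rises to a double bond. The product ring runs through C2, C9, C7, C3, C4 and C5, which makes six atoms. The step drawn here, read from left to right, is a Diels-Alder reaction. At the saddle point the reacting atoms form a ring of six atoms, and the shape is exo, with the cyano group as the reference.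

Now I need energies. The saddle point and the minima on both sides were optimised at B3LYP-D3(BJ)/def2-SVP. The level is B3LYP-D3(BJ)/def2-SVP in the gas phase, the energies are given in electronic energy and a barrier is counted from the separated molecules, unless something else is named. Every other level here is a single point on those same geometries. I have four of them. Two use one functional and two use another, each with two basis sets. What does each of them do to the barrier? Which way, and by how much? And what do the barriers themselves come to?

I take the shifts first, one level at a time. I start with the first pairing of functional and basis set: set against B3LYP-D3(BJ)/def2-SVP, M06-2X/6-31G(d)//B3LYP-D3(BJ)/def2-SVP raises the barrier, counted from the separated molecules, by 2.4 kcal/mol; both barriers are in electronic energy in the gas phase. I keep that functional and take its other basis set: set against B3LYP-D3(BJ)/def2-SVP, M06-2X/def2-TZVP//B3LYP-D3(BJ)/def2-SVP raises the barrier, counted from the separated molecules, by 5.3 kcal/mol; both barriers are in electronic energy in the gas phase. Now I turn to the second functional: set against B3LYP-D3(BJ)/def2-SVP, ωB97X-D/6-311+G(d,p)//B3LYP-D3(BJ)/def2-SVP raises the barrier, counted from the separated molecules, by 6.0 kcal/mol; both barriers are in electronic energy in the gas phase. That leaves one level, the second functional with its other basis set: set against B3LYP-D3(BJ)/def2-SVP, ωB97X-D/def2-TZVP//B3LYP-D3(BJ)/def2-SVP raises the barrier, counted from the separated molecules, by 8.1 kcal/mol; both barriers are in electronic energy in the gas phase.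

With the shifts settled, I write down the barriers themselves, in the same order of levels. Keeping the structures of the saddle point and of the minima on both sides as B3LYP-D3(BJ)/def2-SVP gave them, the barrier in electronic energy above the separated molecules in the gas phase is 16.8 kcal/mol at B3LYP-D3(BJ)/def2-SVP, 19.2 kcal/mol at M06-2X/6-31G(d), 22.1 kcal/mol at M06-2X/def2-TZVP, 22.8 kcal/mol at ωB97X-D/6-311+G(d,p) and 24.9 kcal/mol at ωB97X-D/def2-TZVP.

One question stays open. What is the energy between the two sides of the step? I begin where the geometries came from, and the calculation has a reaction energy of -38.2 kcal/mol in electronic energy between the separate, relaxed molecules of the two sides at B3LYP-D3(BJ)/def2-SVP in the gas phase. The first single point brings a reaction energy of -44.1 kcal/mol in electronic energy between the separate, relaxed molecules of the two sides at M06-2X/6-31G(d)//B3LYP-D3(BJ)/def2-SVP in the gas phase. Then comes a reaction energy of -37.8 kcal/mol in electronic energy between the separate, relaxed molecules of the two sides at M06-2X/def2-TZVP//B3LYP-D3(BJ)/def2-SVP in the gas phase. For the second functional I write down a reaction energy of -40.9 kcal/mol in electronic energy between the separate, relaxed molecules of the two sides at ωB97X-D/6-311+G(d,p)//B3LYP-D3(BJ)/def2-SVP in the gas phase. The last entry is a reaction energy of -37.7 kcal/mol in electronic energy between the separate, relaxed molecules of the two sides at ωB97X-D/def2-TZVP//B3LYP-D3(BJ)/def2-SVP in the gas phase.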